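On seeing the structures, the forecaster thought of a double transfer of hydrogen joined to the cleavage of a carbon-carbon bond. To fix names: partner A is `[CH3:8][C:7]#[N:10]`, which bears C7, C8, N10 and H8, and partner B is `C=[C:2](C)[CH2:3][OH:5]`, which bears C2, C3, H5 and O5. As drawn, H8 leaves C8 for C2, H5 leaves O5 for N10, and the C3-C2 bond breaks; the reacting atoms close a ring of eight at the saddle point. The products are `C=O`, `C=CC` and `C=C=N`.

The forecaster reasoned that the ring itself would cost little, but that the electrons would be asked for a great deal. It reasoned that a carbon-carbon sigma bond would have to be cleaved and that a hydrogen would have to come off a methyl group with scant activation. It thought that the nitrile would end as its less stable tautomer. The forecaster conceded that the oxygen should help by pushing electron density toward the breaking bond. The barrier was expected to be of the kind of a retro-ene fragmentation. The forecaster argued that the step would cost energy overall, so the saddle point should look like the products. C3-C2 was expected to be well stretched yet still short of severed. C8-H8 was expected to be clearly elongated, with the hydrogen about midway between its two carbons or somewhat past it. From these features the forecaster concluded that the transition state would be late.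

What has to be known at the outset is the geometry of the saddle point. Where does the carbon-carbon bond stand? It starts from a C3-C2 distance of 1.52 Å at the reactant end of the path, and the optimised structure has a C3-C2 distance of 2.07 Å at the transition state. On this bond, the forecast of 2.15 Å for C3-C2 is 0.08 Å longer than the calculated value and counts as a hit. And the hydrogen on the methyl group? Its bond begins with a C8-H8 distance of 1.10 Å at the reactant end of the path and reaches a C8-H8 distance of 1.85 Å at the transition state. The forecast of 1.45 Å for C8-H8 is 0.40 Å shorter than the calculated value. The acceptor side of the same hydrogen shows a C2-H8 distance of 1.17 Å. The other hydrogen has an O5-H5 distance of 1.09 Å and an H5-N10 distance of 1.46 Å.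

Lengths alone leave open how far each bond has changed, and that calls for bond orders. A word on their meaning: the bond orders are of Wiberg's kind, in the IAO basis and the charges are IAO charges, at B3LYP-D3(BJ)/def2-SVP. For the hydrogen that moves between carbons, C8-H8 has covered 82% of the way to its product bond order at the transition state, and C2-H8 has covered 77% of the way to its product bond order. For the hydrogen that moves from oxygen to nitrogen, O5-H5 has covered 33% of the way to its product bond order, and H5-N10 has covered 29% of the way to its product bond order. Between these two pairs, C3-C2 has covered 63% of the way to its product bond order. How are the two transfers ordered along the way? Along the path C8-H8 changes before O5-H5, and the path has a single stage. What does the whole set amount to? In the calculation, on average the several forming and breaking bonds stand at 57% of their change in bond order at the transition state. As to where the saddle point lies, the blind forecast that the transition state would be late does not hold: the saddle point is central.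

How high is all this? The convention comes beforehand: barriers are counted from the complex of the two partners; unless something else is named they are given in electronic energy, in the gas phase, at M06-2X/def2-TZVP//B3LYP-D3(BJ)/def2-SVP. The two ends of the path are separated by a reaction energy in electronic energy between the minima at the two ends of the path at M06-2X/def2-TZVP//B3LYP-D3(BJ)/def2-SVP in the gas phase that comes to 47.1 kcal/mol. What does it cost each molecule to take its shape at the saddle point? The electronic distortion energy of partner B at B3LYP-D3(BJ)/def2-SVP in the gas phase, 72.0 kcal/mol, is larger than that of partner A, 69.4 kcal/mol. Against that stands an electronic interaction energy of -72.7 kcal/mol between the two distorted partners at the transition state at B3LYP-D3(BJ)/def2-SVP in the gas phase. The climb itself comes out as a barrier in electronic energy above the complex of the two partners at M06-2X/def2-TZVP//B3LYP-D3(BJ)/def2-SVP in the gas phase that comes to 87.1 kcal/mol. Regarding that height, the blind forecast of 52.0 kcal/mol for the barrier in electronic energy above the complex of the two partners at M06-2X/def2-TZVP//B3LYP-D3(BJ)/def2-SVP in the gas phase lies 35.1 kcal/mol under the calculated value.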